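The reaction as drawn is `C[C:6](=[O:7])[SiH2:1]c1ccccc1Cl>>C[C:6][O:7][SiH2:1]c1ccccc1Cl`. The bond Si1-O7 forms. The bond Si1-C6 breaks. As drawn, from left to right, this step is a 1,2-shift of silicon from carbon to oxygen in an acylsilane. The reactant, `C[C:6](=[O:7])[SiH2:1]c1ccccc1Cl`, has a carbonyl group whose carbon C6 carries a methyl group and is bonded directly to silicon; O7 is terminal, joined to C6 alone through the double bond. Si1 bears two hydrogens and a benzene ring, and that ring has a chlorine on the carbon next to the one attached to silicon. In the product, `C[C:6][O:7][SiH2:1]c1ccccc1Cl`, O7 has two single bonds, one to Si1 and one to C6. The C6-O7 bond drops to a single bond. C6 is a carbene carbon in the product, drawn with two bonds, to its methyl carbon and to O7, and with no hydrogen. Counted by bond order, C6 has four bonds in the reactant and two in the product. The three reacting atoms make a chain: C6 stands in its middle in the reactant, between Si1 and O7, and O7 stands in its middle in the product, between Si1 and C6. The class is one in which one molecule becomes another; geometries, harmonic frequencies and energies are all computed at B3LYP-D3(BJ)/def2-SVP in the gas phase; the two reaction energies told here are taken between the reactant and the product, each at its lowest located minimum, as the product side's energy less the reactant side's. This step's reaction energy: 34.2 kcal/mol in electronic energy, 33.3 kcal/mol with zero-point energy; the correction is -0.9 kcal/mol. Zero-point energy is what vibrations hold even at absolute zero; as many molecules leave as entered, and what changes is how stiff the vibrations are. Whatever the class, over 14,077 computed steps in which one molecule becomes another, the largest with 26 non-hydrogen atoms, the correction has a median of 0.0 kcal/mol, and four in five lie between -0.9 kcal/mol and +1.8 kcal/mol; for a step whose class is not counted, that gives: the electronic reaction energy as it stands, margin 1.8 kcal/mol. Narrowed to this class (105 counted steps) the median correction is -0.7 kcal/mol and four in five fall between -0.9 kcal/mol and -0.3 kcal/mol; this step lies at the lower end of that range. For a further step of the class: take 0.7 kcal/mol off its electronic reaction energy to obtain the one with zero-point energy; margin 0.4 kcal/mol, as far as that range reaches from the median; the two margins come from how far the corrections scatter; the error of the level itself is in neither. This step by the coarser rule: 34.2 kcal/mol unchanged, against 33.3 kcal/mol from the calculation, a gap of 0.9 kcal/mol, inside that rule's margin of 1.8 kcal/mol. The class's rule on this step: 34.2 kcal/mol less 0.7 kcal/mol gives 33.5 kcal/mol, 0.2 kcal/mol from the computed 33.3 kcal/mol, inside the class's margin of 0.4 kcal/mol; the nearer estimate is the class's.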